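Read from the drawing, `CC(C)[C:6]1=[C:3](C)[CH2:7][O:5][C:1](=O)[CH2:9]1>>CC(C)[C:6]([C:3](C)=[CH2:7])=[CH2:9].O=[C:1]=[O:5]` carries an isopropyl group on C6 and a methyl group on C3. The step drawn here, read from left to right, is a retro-hetero-Diels-Alder loss of carbon dioxide from a 3,6-dihydro-2-pyranone to a diene. The reactant is a six-membered ring of C6, C3, C7, O5, C1 and C9, with a double bond between C6 and C3 and an exocyclic carbonyl oxygen on C1. C1 and O5 make up the ester group of the ring. C7 and C9 are methylene carbons: C7 is joined to the ring oxygen O5, and C9 to the carbonyl carbon C1. Two bonds break: C9-C1 breaks and C7-O5 breaks. The fragment of C1, O5 and the carbonyl oxygen is the carbon dioxide of the products, in which O5-C1 rises to a double bond. In the diene, C9-C6 rises to a double bond, C3-C7 rises to a double bond, and C6-C3 drops to a single bond. This chain of four carbons has its methylene ends at C9 and C7. The geometries are those optimised in the gas phase, and a solvent model enters by single-point energies on them; every barrier here is an electronic energy at B3LYP-D3(BJ)/def2-SVP; every barrier is taken from the reactant at its lowest located minimum. In a conductor-like polarizable continuum model of acetonitrile this step's barrier is 35.4 kcal/mol; in the SMD (solvation model based on density) continuum model of acetonitrile it is 36.3 kcal/mol, a shift of +0.9 kcal/mol with the change of model. In the class as counted, 493 steps, a median shift of +0.7 kcal/mol is found, and a span of +0.3 kcal/mol to +1.1 kcal/mol for eight of ten; this step is one of the counted; it lies within that span. Where a further step of this class comes in, the barrier in the conductor-like model of acetonitrile plus 0.7 kcal/mol serves as the estimate of the one in the SMD model of acetonitrile, in most cases within 0.4 kcal/mol, the farthest that the span runs from its median; the margin tells how well the one model's barrier can stand in for the other's, nothing on either model's accuracy; with 0.4 kcal/mol of margin on 0.7 kcal/mol, eight cases of ten share the sign of the shift, while its size runs from +0.3 kcal/mol to +1.1 kcal/mol. This step's barrier by the rule is 35.4 kcal/mol plus 0.7 kcal/mol, which is 36.1 kcal/mol, and the calculation in the SMD model of acetonitrile has 36.3 kcal/mol, a distance of 0.2 kcal/mol, inside the margin; with nothing added the gap would be 0.9 kcal/mol.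

How often such an estimate holds was counted on some computed cases of the class; for further cases it may hold less often.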